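Look at the two drawings before you touch a number. The diene `C/[CH:1]=[CH:4]/[CH:8]=[CH:2]/Cl` is the same in both reactions: C1 carries a methyl group and C2 carries a chlorine. Its partner is an aldehyde, and here the two reactions part ways. In `C[CH:3]=[O:6]` a methyl group sits on the carbonyl carbon C3, and in `[O:6]=[CH:3]C(F)(F)F` a trifluoromethyl group sits there. Where is the change, relative to the reacting atoms? Right on one of them. C3 is an atom that gains a bond: C1-C3 forms, C2-O6 forms, and the two ends of the diene close a ring of six atoms with the carbon and oxygen of the aldehyde. C1-C4, C2-C8 and C3-O6 drop to single bonds and C4-C8 rises to a double bond on the way to the product.

What would you expect from that? The forecaster reasoned that the three fluorines would pull electron density from C3. It reasoned that the empty orbital of the carbonyl would then sit lower and that C3 would be a stronger electrophile. The forecaster expected the forming C1-C3 bond to develop with less effort in the trifluoromethyl member. It expected that member to have the lower barrier, and it expected a marked gap between the two members.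

What follows is electronic energy at ωB97M-V/def2-TZVP on geometries from B3LYP-D3(BJ)/def2-SVP in the gas phase wherever nothing else is named, with each barrier counted from the separated molecules. Each member's transition state is the exo one; the endo paths are not compared here. The blind forecast that the trifluoromethyl member would have the lower barrier holds: the barrier in electronic energy above the separated molecules at ωB97M-V/def2-TZVP//B3LYP-D3(BJ)/def2-SVP in the gas phase for the trifluoromethyl member, 19.6 kcal/mol, is lower than that for the methyl member, 28.5 kcal/mol. Now the size of the gap. The blind forecast of 8.0 kcal/mol for the gap by which the trifluoromethyl member would lie below the other, both barriers taken in electronic energy above the separated molecules at ωB97M-V/def2-TZVP//B3LYP-D3(BJ)/def2-SVP in the gas phase, came out 0.9 kcal/mol too small, which counts as a hit. What does the swap on C3 do to the barrier, then? In the calculation, the barrier in electronic energy above the separated molecules at ωB97M-V/def2-TZVP//B3LYP-D3(BJ)/def2-SVP in the gas phase of the trifluoromethyl member lies 8.9 kcal/mol below that of the methyl member.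

Next, look at each transition state in turn. Bond orders are Wiberg bond orders in the IAO basis and charges are IAO charges, at B3LYP-D3(BJ)/def2-SVP. Ask about C1-C3 at the changed atom, then about C2-O6, then about the charges on the other reacting atoms. The two members are about the same in the share of its change in bond order that C1-C3 has made, the share of its change in bond order that C2-O6 has made, the charge on C1, the charge on C2 and the charge on O6, all at the transition state. That leaves C3 itself, the atom that carries the group. The charge on C3 at the transition state of the methyl member, 0.16 e, is more positive than that at the transition state of the trifluoromethyl member, 0.09 e. Where does each reaction end? The reaction energy in electronic energy between the separate, relaxed molecules of the two sides at ωB97M-V/def2-TZVP//B3LYP-D3(BJ)/def2-SVP in the gas phase for the trifluoromethyl member, -37.5 kcal/mol, is lower than that for the methyl member, -30.4 kcal/mol. Take one more look at the two barriers. The barrier in electronic energy above the separated molecules at B3LYP-D3(BJ)/def2-SVP in the gas phase for the trifluoromethyl member, 12.8 kcal/mol, is lower than that for the methyl member, 23.6 kcal/mol.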